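How far does the barrier of this step move between two kinds of calculation, and what should I allow for on a next step of its class?

Let us begin with the groups that sit on the reacting atoms, and for that we need the reaction as drawn: `[H]/N=[CH:2]/[N+:9]([NH-:1])=[CH2:4]>>[H]/N=[CH:2]/[NH:1][N:9]=[CH2:4]`. The reactant has five heavy atoms and no ring, and it branches at N9, which bears the positive formal charge. Three groups sit on N9. The methylene end C4 is joined to it by a double bond. N1 is joined to it by a single bond and bears one hydrogen and the negative formal charge. C2 is also joined to it by a single bond; C2 bears one hydrogen and a double bond to an imine nitrogen, which has a hydrogen of its own. The two opposite formal charges thus stand on neighbouring nitrogens, and the molecule as a whole is neutral.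

By its class are meant the steps of two public data sets, computed anew, that share its pattern of bonds formed, broken and changed in order between the same elements.

Now the step itself. One bond forms and one breaks: N1-C2 is the new bond, and C2-N9 is lost. The unit made of C2, its hydrogen and the imine nitrogen thus passes from N9 to the neighbouring N1, while the nitrogen-nitrogen bond stays in place. C4-N9 is drawn as a double bond on both sides of the arrow, and so is the imine double bond at C2. No hydrogen changes its atom in the drawing. In the product both formal charges are gone: N1 now bears C2 and N9 beside its hydrogen, and N9 bears N1 and C4 and no hydrogen.

Geometries from B3LYP-D3(BJ)/def2-SVP; on them electronic energies in the gas phase, barriers from the minimum at the reactant end of the path. 39.2 kcal/mol at B3LYP/def2-SVP, 39.8 kcal/mol at B3LYP-D3(BJ)/def2-SVP: this step's barrier moves by +0.6 kcal/mol between the two. Its class, 59 steps computed alike, has a median of +0.3 kcal/mol for that change, with eight of ten from -0.6 kcal/mol to +0.7 kcal/mol: this step lies inside that span. Between B3LYP/def2-SVP and B3LYP-D3(BJ)/def2-SVP the class's median move is small, +0.3 kcal/mol: on a next step of this class computed alike it is the allowance that counts: 0.9 kcal/mol around the barrier at B3LYP/def2-SVP with the median added, as in eight of ten or more of these steps. On this step itself 39.2 kcal/mol with the median added gives 39.5 kcal/mol, 0.3 kcal/mol from the 39.8 kcal/mol at B3LYP-D3(BJ)/def2-SVP: within that allowance; without the median added the miss is 0.6 kcal/mol; this step is itself among the 59 steps counted.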